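In `c1cc([C@@H:7]2[CH:10]=[CH:2][CH2:1][CH:4]=[CH:5]2)ccn1>>c1cc(-[c:7]2[cH:10][cH:2][cH:1][cH:4][cH:5]2)ccn1.[H][H]`, what sits on the reacting atoms?

The step drawn here, read from left to right, is a loss of dihydrogen from a cyclohexa-1,4-diene to an arene.

C7 is a ring carbon of the diene `[CH:2]1=[CH:10][CH:7](c2ccncc2)[CH:5]=[CH:4][CH2:1]1`. It bears H7 and a pyridine ring, attached through the carbon opposite the ring nitrogen. C1 is a methylene carbon of the same six-membered ring, and it bears H1 and one further hydrogen.

How are these two carbons linked? C10 and C2 connect C7 to C1 along one side of the ring, and C5 and C4 connect them along the other. The two double bonds of the diene are C10-C2 and C4-C5, and each of these four carbons bears one hydrogen.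

Which bonds change? The bonds H7-C7 and C1-H1 break, and H7-H1 forms, which gives dihydrogen, `[H][H]`. The ring bonds C7-C10, C7-C5, C2-C1 and C1-C4 gain double-bond character.

What is new in the product `[cH:1]1[cH:2][cH:10][c:7](-c2ccncc2)[cH:5][cH:4]1`? A benzene ring has taken the place of the diene ring. C7 now bears the pyridine ring and no hydrogen, and C1 bears one hydrogen.

Gas phase, electronic energies, barriers from the reactant at its lowest located minimum; the geometries come from B3LYP-D3(BJ)/def2-SVP.

The barrier of this step: 45.3 kcal/mol at B3LYP-D3(BJ)/def2-SVP; 45.6 kcal/mol at B3LYP-D3(BJ)/def2-TZVP; the move, +0.3 kcal/mol.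

In its class, 100 steps computed alike, the same change comes to +0.4 kcal/mol in the median and to between +0.2 kcal/mol and +0.6 kcal/mol in eight of ten: this step lies inside that span.

What carries over to a next step computed alike is the barrier at B3LYP-D3(BJ)/def2-SVP plus the class's median, with an allowance of 0.2 kcal/mol, as an estimate of the barrier at B3LYP-D3(BJ)/def2-TZVP: the sum lay that near in eight of ten or more of the steps counted.

If nothing is added, this step's barrier at B3LYP-D3(BJ)/def2-SVP is 0.3 kcal/mol off the one at B3LYP-D3(BJ)/def2-TZVP; the class's median added gives a sum of 45.7 kcal/mol, 0.1 kcal/mol away: within the allowance.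

This step is one of the 100 steps counted.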